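In the step drawn here, which of the two new bonds is the shorter at the transition state, and what is the barrier?

The reaction is `C(#Cn1ccnc1[C:4]#[CH:5])c1ccccc1.C1CCC([N:3]=[N+:9]=[N-:8])CC1>>C(#Cn1ccnc1-[c:4]1[cH:5][n:8][n:9][n:3]1C1CCCCC1)c1ccccc1`. In kind, the step is a cycloaddition of an azide to a terminal alkyne that gives the 1,5-triazole.

In the reactants, C4 and C5 are the two carbons of a terminal triple bond of the substrate. C5 carries one hydrogen, and C4 is joined to the ring carbon that lies between the two nitrogens of the imidazole ring. One of those ring nitrogens carries a second triple bond, which bears a phenyl ring, and that group stands unchanged in the product. In the azide, N3 carries the cyclohexyl ring, N9 is the central nitrogen and N8 the terminal one.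

The bonds that form are C5-N8 and C4-N3. The product holds a new five-membered ring of two carbons and three nitrogens. On the reacting atoms, C4 has the imidazole ring and N3 has the cyclohexyl ring, whereas C5 has its hydrogen and N8 has no group at all. With the groups placed like this, which new bond has the smaller distance at the transition state?

How high is the saddle point, and where does the step finish in energy?

Counting starts at the partners' complex, with gas-phase electronic energy. OrbMol v2 (a neural network potential) yielded coordinates and energies. The potential stands in for ωB97M-V/def2-TZVPD. A small network taught on like steps at the potential's target DFT level corrected both geometries and energies.

C5-N8 at the saddle, 2.07 Å, is shorter than C4-N3, 2.18 Å. Beside these stand C5-N8 at 1.35 Å at the product end and C4-N3 at 1.36 Å at the product end of the path.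

The charges and the Wiberg bond orders were computed with GFN2-xTB. What do the bonds around the reacting atoms look like at the transition state? The new bonds appear as C5-N8 with a bond order of 0.32 in the transition state and C4-N3 with a bond order of 0.23. The alkyne unit shows C5-C4 with a bond order of 2.51. Within the azide, the computation gives N3-N9 with a bond order of 1.49 and N9-N8 with a bond order of 2.04.

The calculation puts this step at an activation barrier of 23.5 kcal/mol. It closes with a reaction energy that comes to -69.0 kcal/mol, from the first minimum to the last. The barrier starts from a single arrangement and conformer of the partners, and a lower one may exist.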